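`CS[C:2]([O:6][CH2:4][C:7](c1ccccn1)=[CH2:3])=[S:8]>>CS[C:2](=[O:6])[S:8][CH2:3][C:7](c1ccccn1)=[CH2:4]`

`COC[C:7](=[CH2:3])[CH2:4][O:6][C:2](SC)=[S:8]>>COC[C:7]([CH2:3][S:8][C:2](SC)=[O:6])=[CH2:4]`

Read from left to right, both reactions drawn here are of one class: each is a [3,3] rearrangement of an O-allylic thiono compound to the S-allylic thiolo compound, drawn as one step.

Both reactions share one reacting chain of six atoms: S8, C2, O6, C4, C7 and C3. In each reactant, the thiocarbonyl carbon C2 carries a double bond to S8, a single bond to O6 and a methylsulfanyl group that stays untouched; O6 is joined to the methylene carbon C4, and C4 to C7, which carries a double bond to the terminal methylene carbon C3. In the same step of both members, the new bond S8-C3 forms and O6-C4 breaks. C2-O6 rises to a double bond, S8-C2 drops to a single bond, C4-C7 rises to a double bond and C7-C3 drops to a single bond. The one group that is changed stands on C7: the 2-pyridyl member has a pyridine ring bonded there through the ring carbon next to the ring nitrogen, and the methoxymethyl member has a methylene carbon bearing a methoxy group. C7 keeps its three neighbours, and it stands next to both C3, which gains a bond, and C4, which loses one. In each product, C2 is a carbonyl carbon bearing the methylsulfanyl group and S8, S8 is joined to C3, and C4 is the terminal methylene carbon, double-bonded to C7.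

Either member's barrier starts from the reactant at its lowest located minimum; one set of geometries, from B3LYP-D3(BJ)/def2-SVP, serves both kinds of energy, and the harmonic frequencies come from there too; every barrier below is computed at B3LYP-D3(BJ)/def2-SVP in the gas phase; gaps of 1.0 kcal/mol or less are left uncalled; the free energies are for 298.15 K, each molecule taken as an ideal gas at 1 atm. Each member's transition state is a chair; the boat paths are not compared here. The barriers in electronic energy are 24.9 kcal/mol for the 2-pyridyl member and 26.2 kcal/mol for the methoxymethyl member; the gap is 1.3 kcal/mol, and the lower barrier is the 2-pyridyl member's. The 2-pyridyl member comes to a barrier of 23.7 kcal/mol in free energy, the methoxymethyl member to one of 23.7 kcal/mol: the two are the same to the tenth, too close to call. With the change of the kind of energy the 2-pyridyl member's barrier moves by -1.2 kcal/mol and the methoxymethyl member's by -2.5 kcal/mol; the methoxymethyl member's barrier less the 2-pyridyl member's makes a gap of +1.3 kcal/mol before the change and of 0.0 kcal/mol after, a move of 1.3 kcal/mol. Among 143 counted pairs that 121 reactions of the class form, a gap moves by 0.5 kcal/mol in the median where a barrier moves by 0.8 kcal/mol (sizes alone), and by 1.1 kcal/mol or less in eight pairs of ten; 79 of the pairs have a gap that is called in electronic energy: in free energy the order is kept in 61 of these, turned round in none and too close to call in 18; the count holds this pair too. For a further pair of this class, the gap in electronic energy carries over to free energy as it is, within 1.1 kcal/mol in eight cases of ten; against a gap's 0.5 kcal/mol, a barrier's own median move is 0.8 kcal/mol: more, but not twice as much; how true the harmonic treatment is lies outside these numbers. For this pair the gap's move is 1.3 kcal/mol: beyond the 1.1 kcal/mol of eight in ten; and the order that is called in electronic energy cannot be called in free energy.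

How often such an estimate holds was counted on some computed cases of the class; for further cases it may hold less often.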